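`C=[CH:2][CH:8](C(C)(C)[C:6](C)=[O:3])[OH:5]`

Six atoms make up the ring in which everything changes here: C2, C8, O5, H5, O3 and C6. The reactant is `C=[CH:2][CH:8](C(C)(C)[C:6](C)=[O:3])[OH:5]`. In it the vinyl carbon C2 is bonded to the carbinol carbon C8, which carries the hydroxyl group O5-H5. A quaternary carbon with two methyl groups joins C8 to the ketone carbon C6, and C6 bears a methyl group and the carbonyl oxygen O3.

The product is `C=[CH:2][C:6](C)(C(C)(C)[CH:8]=[O:5])[OH:3]`. Set side by side, the two drawings show a swap. C8-C2 breaks and C6-C2 forms, so the vinyl group sits on the other carbon. O5-H5 breaks and O3-H5 forms, so the hydrogen sits on the other oxygen. C8-O5 rises to a double bond, giving an aldehyde, and C6-O3 drops to a single bond, giving a tertiary alcohol. The quaternary carbon between C8 and C6 keeps all its bonds and stays outside the ring of six.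

What does the ring look like at the saddle point? The calculation gives C6-C2 at 2.09 Å and O3-H5 at 1.05 Å and C8-C2 at 1.91 Å and O5-H5 at 1.51 Å at the transition state. Distances alone leave open how far each bond has changed, and for that a common scale is needed: the charges are IAO charges and the bond orders are of Wiberg's kind, in the IAO basis, at B3LYP-D3(BJ)/def2-SVP on the data set's geometries.

How does the hydrogen stand between its two oxygens? On that scale O5-H5 has made 76% of its change in bond order at the transition state, and O3-H5 has made 75% of its change in bond order. The calculation finds that O5-H5 and O3-H5 are about equally far along at the transition state.

And the vinyl carbon between its two carbons? Here C8-C2 has made 48% of its change in bond order at the transition state, and C6-C2 has made 39% of its change in bond order. How do the hydrogen's bonds compare with the carbon ones? The calculation finds that at the transition state, C8-C2 is less advanced than O5-H5, and at the transition state, O3-H5 is further along than C6-C2.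

What have the two carbon-oxygen bonds become in this picture? The calculation gives a bond order of 1.40 for C8-O5 at the transition state and a bond order of 1.28 for C6-O3. What charge does the carbon held between C8 and C6 carry? It comes out as -0.24 e on C2, with 0.36 e on C6.

Does the saddle point look like one side or the other? Over the whole ring the four forming and breaking bonds have made 60% of their change in bond order on average, and the transition state is central.

Now the energies, and a word on how they are counted: unless something else is named, an energy here is an electronic energy at B3LYP-D3/TZVP in the gas phase, and a barrier is counted from the reactant as the data set optimised it on its own. The RGD1 data set gives the energies, at B3LYP-D3/TZVP; ours, on the set's geometries, are the bond orders and charges, at B3LYP-D3(BJ)/def2-SVP; the set assigned the saddle point to this reaction with a trained classifier, and it reports no path followed from it at a DFT level.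

How high is the climb for this swap? The calculation gives a barrier of 60.3 kcal/mol in electronic energy at B3LYP-D3/TZVP in the gas phase (above the reactant as the data set optimised it on its own). How do hydroxy ketone and hydroxy aldehyde compare? The calculation gives a reaction energy of 6.0 kcal/mol in electronic energy at B3LYP-D3/TZVP in the gas phase (between the molecules of the two sides, each as the data set optimised it on its own). For the way back the calculation gives a 54.2 kcal/mol reverse barrier in electronic energy at B3LYP-D3/TZVP in the gas phase (above the product as the data set optimised it on its own).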